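`C1[C@@H]2O[C@H:7]3[C@@H]2[C@H:3]3[O:2]1`

The bonds that form or break here all lie in a ring of three atoms: C3, C7 and the hydrogen H3 that travels between them. The starting material `C1[C@@H]2O[C@H:7]3[C@@H]2[C@H:3]3[O:2]1` is a compact cage in which C3 and C7 are two corners of a cyclopropane. C3 carries H3 and is bonded to the ring oxygen O2; C7 is bonded to the other ether oxygen. In the product `C1[C@@H]2O[CH2:7][C@@H]2[C-:3]=[O+:2]1` the small ring is gone. C7 has become a methylene group, and C3, now without a hydrogen, is drawn with a negative formal charge and a double bond to a positively charged O2.

So the bookkeeping reads like this. C3-C7 breaks, C3-H3 breaks, C7-H3 forms, and O2-C3 rises to a double bond. The hydrogen hops from one carbon to its direct neighbour while the link between these two carbons opens.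

How does the triangle look at the top of the path? The geometry was optimised with B3LYP-D3(BJ)/def2-SVP in the gas phase, and the saddle point shows C7-H3 at 1.43 Å and C3-H3 at 1.31 Å and C3-C7 at 1.99 Å at the transition state. For reference, the cage begins with C3-C7 at 1.52 Å at the reactant end of the path and C3-H3 at 1.09 Å.

To which carbon does the hydrogen still belong? By bond order, the Wiberg bond order (IAO basis) of C3-H3 at the transition state, 0.55, is larger than that of C7-H3, 0.36. And how much of the cyclopropane edge is left? The calculation gives a Wiberg bond order (IAO basis) of 0.45 for C3-C7 at the transition state. Has the oxygen begun to tighten its grip on C3? The same analysis gives a Wiberg bond order (IAO basis) of 1.17 for O2-C3.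

Does the hydrogen move as a proton, as a hydride, or as something in between? At this level the analysis finds H3 carrying an IAO charge of 0.15 e at the reactant end of the path and H3 carrying an IAO charge of 0.15 e at the transition state. For the carbon it leaves, the values are C3 carrying an IAO charge of 0.05 e at the reactant end of the path and C3 carrying an IAO charge of -0.07 e at the transition state.

Is there a resting point anywhere along the way, and where does the saddle point sit? According to the calculation, the path runs in one stage, and the transition state is central.

What does all this cost, and where does it end? This level of theory gives a barrier of 50.2 kcal/mol in electronic energy above the minimum at the reactant end of the path, and the step closes with a reaction energy of 18.9 kcal/mol in electronic energy.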